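`O=[N+]([O-])c1ccc(-c2ccc[c:2]([N:7]=[N+:3]=[N-:8])[n:6]2)cc1`

Which groups sit at the atoms that react? An azide group stands on C2 of a pyridine ring, and the ring nitrogen N6 is the direct neighbour of C2. On its other side N6 is bonded to a ring carbon that carries a phenyl ring, and that phenyl ring bears a nitro group para to the pyridine. The step as drawn is `O=[N+]([O-])c1ccc(-c2ccc[c:2]([N:7]=[N+:3]=[N-:8])[n:6]2)cc1>>O=[N+]([O-])c1ccc(-c2ccc[c:2]3[n:7][n:3][n:8][n:6]23)cc1`. The step drawn here, read from left to right, is an azide-tetrazole ring closure.

What does the azide group look like in the reactant? Its three nitrogens form an open chain: N7 is bonded to C2, N3 stands in the middle, and N8 is the free end. The chain is drawn with two double bonds, a positive formal charge on N3 and a negative one on N8.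

Which bond is new? N6-N8 forms, joining the free end of the chain to the ring nitrogen. C2-N7, drawn single in the reactant, gains double-bond character.

What does the product hold that the reactant lacks? A five-membered ring of C2, N7, N3, N8 and N6, four nitrogens and one carbon, shares the atoms C2 and N6 with the six-membered ring. N6 now bears three ring bonds, N8 has N3 and N6 as its neighbours, and the formal charges on N3 and N8 are gone from the drawing.

Gas phase, electronic energies, barriers from the reactant at its lowest located minimum; the geometries come from B3LYP-D3(BJ)/def2-SVP. -3.4 kcal/mol: by so much this step's barrier moves from M06-2X/def2-TZVP, 23.7 kcal/mol, to ωB97M-V/def2-TZVP, 20.3 kcal/mol. The 430 steps of its class computed alike show -3.4 kcal/mol in the median for that change, eight of ten between -3.6 kcal/mol and -2.9 kcal/mol: this step lies inside that span. Take what M06-2X/def2-TZVP gives for the barrier of a next step computed alike, add the class's median, and the result estimates the ωB97M-V/def2-TZVP barrier within an allowance of 0.5 kcal/mol: the sum lay that near in eight of ten or more of the steps counted. With nothing added this step's barriers at M06-2X/def2-TZVP and at ωB97M-V/def2-TZVP lie 3.4 kcal/mol apart; the median puts the sum at 20.3 kcal/mol, a distance of 0.0 kcal/mol: within the allowance. This step belongs to the 430 steps counted.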